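`C/[N:5]=[N:4]/[C:9]1(C)CN[C:8]1=O`

The bonds to be made and broken, N5-C8 and C8-C9, stand in the reaction as drawn: `C/[N:5]=[N:4]/[C:9]1(C)CN[C:8]1=O>>C[N:5]1[N:4]=[C:9](C)CN[C:8]1=O`. Sorted by what happens to the bonds, this step stands with steps that start from one molecule, from a public data set, recomputed at one level, in which likewise a carbon-nitrogen bond forms, a carbon-carbon bond breaks, a carbon-nitrogen single bond becomes a double bond and a nitrogen-nitrogen double bond becomes a single bond. The class takes in which changing bonds share an atom and leaves out all else in a structure; in size the members go up to 10 non-hydrogen atoms.

What is the reactant? It is a four-membered lactam. Its ring runs from C9 through a methylene carbon and a nitrogen bearing hydrogen to the carbonyl carbon C8, which is bonded to C9. C9 carries no hydrogen. Outside the ring it bears a methyl group and an azo unit, attached through N4. The azo unit is drawn trans, and its other nitrogen, N5, bears a second methyl group.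

What changes between N5, N4, C9 and C8? C8-C9 breaks, which detaches the carbonyl carbon from C9. N5-C8 forms, which attaches that carbon to the nitrogen with the methyl group. C9-N4 rises to a double bond, and N5-N4 drops to a single bond.

What is new in the product? It has a six-membered ring with N5 and N4 as neighbours. C8 now stands between two nitrogens, as the carbonyl carbon of a cyclic urea unit. N5 bears its methyl group, N4 and C8. C9 bears its methyl group and the methylene carbon, with a double bond to N4.

The two barriers told here count from the minimum at the reactant end of the path; in this class one molecule passes through the saddle point; all at B3LYP-D3(BJ)/def2-SVP in the gas phase, the geometries and harmonic frequencies too. Vibrations keep half a quantum each even at absolute zero: the zero-point energy; its change on the way to the saddle point goes into the barrier. The electronic barrier of this step, 42.6 kcal/mol, becomes 41.2 kcal/mol with zero-point energy: the correction amounts to -1.4 kcal/mol. 31 of this class's steps give a median correction of -2.1 kcal/mol; their middle four fifths span -2.9 kcal/mol to -1.4 kcal/mol; the step told here lies at the upper end of that range. On a further step of the class take 2.1 kcal/mol off the electronic barrier and keep a margin of 0.8 kcal/mol: that held in at least four of five counted steps. What the median correction gives here, 40.5 kcal/mol, misses the computed 41.2 kcal/mol by 0.7 kcal/mol: inside the margin.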